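`C[C:9](Cl)=[C:3]=O.CC(C(C)C)=[C:8]=[O:2]`

C9-C8 and C3-O2 are the bonds to be made in `C[C:9](Cl)=[C:3]=O.CC(C(C)C)=[C:8]=[O:2]>>C/C(C(C)C)=[C:8]1\[C@@:9](C)(Cl)[C:3](=O)[O:2]1`. As drawn, from left to right, this step is a [2+2] cycloaddition of two ketenes to a 4-alkylidene beta-lactone (the diketene type). The ketene on the left has C9 as its outer carbon, which carries a methyl group and a chlorine atom and is double-bonded to C3, the central carbon, which in turn carries a terminal oxygen. The other ketene has C8 as its central carbon, double-bonded to O2 on one side and, on the other, to a carbon bearing a methyl group and an isopropyl group. On the right stands one molecule, built on a four-membered ring with the atoms in the sequence C8, C9, C3, O2. No bond is drawn as broken: C9-C3 drops to a single bond, and C8-O2 drops to a single bond. C9 has four single bonds in the product, to C8, C3, its methyl group and its chlorine atom, and it is drawn with a defined configuration. C3 is a carbonyl carbon bonded to C9 and to O2, and O2 is the ring oxygen. C8 carries a double bond outside the ring, drawn with a defined geometry.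

Each reaction energy is taken between the separate, relaxed molecules of the two sides; all energies are electronic energies in the gas phase; both levels are run on one set of geometries, from B3LYP-D3(BJ)/def2-SVP. This step's reaction energy reads -36.2 kcal/mol at M06-2X/def2-TZVP and -38.7 kcal/mol at ωB97M-V/def2-TZVP; that is a shift of -2.5 kcal/mol. Over 134 counted steps of this class, the shift has its median at -1.9 kcal/mol; -2.5 kcal/mol to -1.3 kcal/mol holds eight of ten; not among those counted, this step lies at the lower end of that span. Given a further step of the class, take 1.9 kcal/mol off its reaction energy at M06-2X/def2-TZVP to estimate the one at ωB97M-V/def2-TZVP; the margin is 0.6 kcal/mol (how far the span above reaches from its median); what the margin covers is the shift's spread among the counted steps, not the error of either level. Worked on this step, -36.2 kcal/mol less 1.9 kcal/mol makes -38.1 kcal/mol; at ωB97M-V/def2-TZVP the calculation gives -38.7 kcal/mol, 0.6 kcal/mol away, inside the margin.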